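`C[C:4](=[O:3])[C:1](CC#N)=[C:8]=[O:5].C[C:9](C(F)(F)F)=[O:6]>>C[C:4]1=[C:1](CC#N)[C:8](=[O:5])[O:6][C@@:9](C)(C(F)(F)F)[O:3]1`

`C[C:4](=[O:3])[C:1](C(F)(F)F)=[C:8]=[O:5].C[C:9](C(F)(F)F)=[O:6]>>C[C:4]1=[C:1](C(F)(F)F)[C:8](=[O:5])[O:6][C@:9](C)(C(F)(F)F)[O:3]1`

The two reactions shown share their class: either one, taken from left to right as drawn, is a [4+2] cycloaddition of an alpha-oxoketene with a carbonyl compound to a 1,3-dioxin-4-one.

Both reactions share the same ketone, whose C9 bears a methyl group and a trifluoromethyl group and is joined to the carbonyl oxygen O6. Both also share the same frame in the ketene partner: an acetyl group, with C4 and O3 as its carbonyl atoms, bound to C1, which is doubly bonded to C8, itself doubly bonded to O5. In the cyanomethyl member and in the trifluoromethyl member alike, these two separate molecules stand on the left-hand side, and one molecule, a six-membered ring, stands on the right-hand side. The ring runs from O3 through C4, C1, C8 and O6 to C9 and back to O3, with O5 outside it on C8. The right-hand side has two bonds that the left-hand side lacks: O3-C9 forms and C8-O6 forms. No two bonded atoms are parted. O3-C4 drops to a single bond, C1-C8 drops to a single bond and C9-O6 drops to a single bond, while C4-C1 rises to a double bond. The one group changed is the group on C1: the cyanomethyl member carries a cyanomethyl group there, the trifluoromethyl member a trifluoromethyl group. On each side that group sits directly on C1, an atom whose bonds change, and outside the ring on the right-hand side.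

Only the medium changes; the reaction energies stay electronic and at B3LYP-D3(BJ)/def2-SVP; reaction energies are ranked with their signs, the more negative being the lower, and not ranked at 1.0 kcal/mol or less apart; the structures of reactants and products were optimised once, in the gas phase, and both media use them; a reaction energy is, for both members, the difference between the separate, relaxed molecules of the two sides, left-hand side subtracted from right-hand side.

The cyanomethyl member's reaction energy in the gas phase amounts to -34.9 kcal/mol, the trifluoromethyl member's to -31.5 kcal/mol: a difference of 3.4 kcal/mol, and the cyanomethyl member lies lower.

In a conductor-like polarizable continuum model of toluene, -33.4 kcal/mol is computed as the reaction energy of the cyanomethyl member, -31.2 kcal/mol as that of the trifluoromethyl member, so that the cyanomethyl member lies 2.2 kcal/mol lower.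

The difference, the trifluoromethyl member's reaction energy less the cyanomethyl member's, is what a formal exchange would cost or give: the trifluoromethyl member's reaction forwards together with the cyanomethyl member's backwards.

On going from the gas phase to the conductor-like model of toluene the reaction energy of the cyanomethyl member shifts by +1.5 kcal/mol, the one of the trifluoromethyl member by +0.3 kcal/mol; that takes the difference from +3.4 kcal/mol to +2.2 kcal/mol: a change of 1.2 kcal/mol.

The count for this class covers 824 pairs built from 468 reactions: one reaction energy shifts by 0.9 kcal/mol and a pair's difference by 0.3 kcal/mol (median sizes); in eight pairs out of ten the difference changes by 0.6 kcal/mol at most; for the 551 pairs that can be ranked in the gas phase, the ranking in the conductor-like model of toluene is the same in 524, reversed in none and too close to call in 27; this pair was itself counted.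

For one more pair from the class, the difference in the gas phase is kept as the estimate in the conductor-like model of toluene, with 0.6 kcal/mol either way covering eight cases out of ten; the lower member stays the lower in 524 of 551 pairs that can be ranked; the 0.3 kcal/mol of a difference compares with 0.9 kcal/mol for a reaction energy on its own: at least double; the accuracy of the continuum model is not what these counts test.

In this pair the difference changes by 1.2 kcal/mol, outside the rule's 0.6 kcal/mol; in the gas phase as in the conductor-like model of toluene, the lower reaction energy belongs to the cyanomethyl member.

How often such an estimate holds was counted on some computed cases of the class; for further cases it may hold less often.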